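`C/[N:3]=[N+:5](\C)[N-:9]c1cc(F)cc(F)c1.Cl[C:1]#[CH:2]>>C[N:3]1[N:5](C)[N:9](c2cc(F)cc(F)c2)[C:1](Cl)=[CH:2]1`

`C/[N:3]=[N+:5](\C)[N-:9]c1c(F)c(F)c(F)c(F)c1F.Cl[C:1]#[CH:2]>>C[N:3]1[N:5](C)[N:9](c2c(F)c(F)c(F)c(F)c2F)[C:1](Cl)=[CH:2]1`

The pair shown is made of two reactions of a single class: each time, from left to right as drawn, a 1,3-dipolar cycloaddition of an azimine to an alkyne.

Both reactions take the same alkyne and the same azimine chain with its two methyl groups. Each left-hand side holds two separate molecules. The alkyne carries chlorine on C1 and hydrogen on C2, with a triple bond between these carbons. The azimine is an open chain of three nitrogen atoms: N3 bears a methyl group and a double bond to N5, N5 bears the second methyl group and a formal positive charge, and N9 bears a formal negative charge and an aryl group. Each right-hand side is one neutral molecule, with a five-membered ring of N3, N5, N9, C1 and C2. Two bonds are new on the right-hand side: N3-C2 forms and N9-C1 forms. N3-N5 drops to a single bond, and the triple bond C2-C1 becomes a double bond. No pair of atoms is parted, and the formal charges on N5 and N9 are gone. The one group that is changed is the aryl group: a 3,5-difluorophenyl group in the 3,5-difluorophenyl member, a pentafluorophenyl group in the pentafluorophenyl member. On both sides of each reaction, a ring carbon of this group is bonded directly to N9, an atom of the new bond N9-C1. The fluorine atoms stand further off on the aryl ring: two in the 3,5-difluorophenyl member, five in the pentafluorophenyl member.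

Lower means further towards the negative; at 1.0 kcal/mol or less apart, two reaction energies are too close to call; the same structures, those optimised at B3LYP-D3(BJ)/def2-SVP, are used at both levels; one definition serves both members: right-hand side less left-hand side, taken between the separate, relaxed molecules of the two sides; what is compared throughout is the electronic reaction energy in the gas phase. The 3,5-difluorophenyl member has a reaction energy of -59.7 kcal/mol at B3LYP-D3(BJ)/def2-SVP, the pentafluorophenyl member one of -59.0 kcal/mol; neither is named as the lower, since 0.7 kcal/mol is too close to call. At B3LYP-D3(BJ)/def2-TZVP the 3,5-difluorophenyl member shows a reaction energy of -51.5 kcal/mol, the pentafluorophenyl member one of -49.5 kcal/mol: the 3,5-difluorophenyl member is lower in reaction energy by 2.0 kcal/mol. The difference, the pentafluorophenyl member's reaction energy less the 3,5-difluorophenyl member's, is itself a reaction energy: that of a formal exchange, the pentafluorophenyl member's reaction run forwards and the 3,5-difluorophenyl member's run backwards. Between B3LYP-D3(BJ)/def2-SVP and B3LYP-D3(BJ)/def2-TZVP the shifts in reaction energy are +8.2 kcal/mol for the 3,5-difluorophenyl member, +9.5 kcal/mol for the pentafluorophenyl member; the difference was +0.7 kcal/mol and becomes +2.0 kcal/mol: a change of 1.3 kcal/mol. The count for this class covers 570 pairs built from 377 reactions: signs aside, the median is 9.5 kcal/mol for a reaction energy's shift and 1.1 kcal/mol for a difference's change, and 1.8 kcal/mol bounds the change in eight pairs out of ten; a lower member can be named at B3LYP-D3(BJ)/def2-SVP in 447 pairs: at B3LYP-D3(BJ)/def2-TZVP the same member is lower in 411, the other in none, and the call is too close in 36; this pair is one of the pairs counted for the class. If a pair is a new one of this class, take the difference as it stands at B3LYP-D3(BJ)/def2-SVP and use that value at B3LYP-D3(BJ)/def2-TZVP: eight pairs out of ten stay within 1.8 kcal/mol; of the 447 ranked pairs the ranking survives in 411; one reaction energy alone shifts by 9.5 kcal/mol in the median, at least double the 1.1 kcal/mol of a difference; what is measured is the change of level, not the error of either level. Carried over unchanged, this pair's difference would be off by 1.3 kcal/mol, within the 1.8 kcal/mol allowed; the call is too close at B3LYP-D3(BJ)/def2-SVP; at B3LYP-D3(BJ)/def2-TZVP the lower reaction energy belongs to the 3,5-difluorophenyl member.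

How often such an estimate holds was counted on some computed cases of the class; for further cases it may hold less often.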